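In `Fc1cccc([C:1]#[N+:3][S-:4])c1` the carbon C1 carries an aryl ring with fluorine meta to the point of attachment. A triple bond joins C1 to N3, which bears a formal positive charge, and S4, bonded to N3 alone, bears a formal negative charge. In `C[C:5]#[C:7]Br` a triple bond joins C5 and C7; C5 carries a methyl group and C7 a bromine atom. The step as drawn is `Fc1cccc([C:1]#[N+:3][S-:4])c1.C[C:5]#[C:7]Br>>C[c:5]1[s:4][n:3][c:1](-c2cccc(F)c2)[c:7]1Br`. As drawn, from left to right, this step is a 1,3-dipolar cycloaddition of a nitrile sulfide to an alkyne.

Two bonds form, C1-C7 and S4-C5, and they link the two ends of the chain C1, N3, S4 to the two alkyne carbons. The drawn product holds a five-membered ring of S4, N3, C1, C7 and C5. In that ring the methyl-bearing C5 stands next to S4, and the bromine-bearing C7 stands next to C1, which keeps its aryl ring. C1-N3 and C7-C5, each triple as drawn in the reactants, are both ring bonds in the product.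

The saddle point of this step and the minima on both sides were optimised at B3LYP-D3(BJ)/def2-SVP in the gas phase. Every other level named below is a single point on those geometries. How high is the barrier at the geometry's own level? What does going to each other level do to that number? And what reaction energy belongs to each level?

What follows is electronic energy at B3LYP-D3(BJ)/def2-SVP in the gas phase wherever nothing else is named, with each barrier counted from the separated molecules. The opening shift is that of the dispersion term: at B3LYP-D3(BJ)/def2-SVP, in electronic energy, the D3(BJ) dispersion term lowers the barrier, counted from the separated molecules, by 9.5 kcal/mol. Next comes a change of basis set alone: set against B3LYP-D3(BJ)/def2-SVP, B3LYP-D3(BJ)/def2-TZVP//B3LYP-D3(BJ)/def2-SVP raises the barrier, counted from the separated molecules, by 1.9 kcal/mol, both in electronic energy in the gas phase. Another functional with another basis set is the next case: set against B3LYP-D3(BJ)/def2-SVP, M06-2X/6-31G(d)//B3LYP-D3(BJ)/def2-SVP raises the barrier, counted from the separated molecules, by 4.6 kcal/mol, both in electronic energy in the gas phase. A change of functional on the original basis set comes then: set against B3LYP-D3(BJ)/def2-SVP, PBE0-D3(BJ)/def2-SVP//B3LYP-D3(BJ)/def2-SVP moves the barrier, counted from the separated molecules, by 0.2 kcal/mol, which counts as about the same, both in electronic energy in the gas phase. The final level again has another functional and another basis set: set against B3LYP-D3(BJ)/def2-SVP, ωB97M-V/def2-TZVP//B3LYP-D3(BJ)/def2-SVP raises the barrier, counted from the separated molecules, by 3.3 kcal/mol, both in electronic energy in the gas phase.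

Now the barriers themselves, in the same order of levels. With the saddle point and the minima on both sides kept as optimised at B3LYP-D3(BJ)/def2-SVP, the barrier in electronic energy above the separated molecules in the gas phase comes to 9.1 kcal/mol at B3LYP-D3(BJ)/def2-SVP, 18.6 kcal/mol at B3LYP/def2-SVP, 11.0 kcal/mol at B3LYP-D3(BJ)/def2-TZVP, 13.7 kcal/mol at M06-2X/6-31G(d), 9.2 kcal/mol at PBE0-D3(BJ)/def2-SVP and 12.4 kcal/mol at ωB97M-V/def2-TZVP.

The reaction energies remain, with the two sides taken as separate molecules. For the step as a whole, the calculation has a -82.0 kcal/mol reaction energy in electronic energy between the separate, relaxed molecules of the two sides at B3LYP-D3(BJ)/def2-SVP in the gas phase. Beside it stand a -71.7 kcal/mol reaction energy in electronic energy between the separate, relaxed molecules of the two sides at B3LYP/def2-SVP//B3LYP-D3(BJ)/def2-SVP in the gas phase and a -80.2 kcal/mol reaction energy in electronic energy between the separate, relaxed molecules of the two sides at B3LYP-D3(BJ)/def2-TZVP//B3LYP-D3(BJ)/def2-SVP in the gas phase. The remaining levels give a -84.9 kcal/mol reaction energy in electronic energy between the separate, relaxed molecules of the two sides at M06-2X/6-31G(d)//B3LYP-D3(BJ)/def2-SVP in the gas phase, a -91.7 kcal/mol reaction energy in electronic energy between the separate, relaxed molecules of the two sides at PBE0-D3(BJ)/def2-SVP//B3LYP-D3(BJ)/def2-SVP in the gas phase and a -89.8 kcal/mol reaction energy in electronic energy between the separate, relaxed molecules of the two sides at ωB97M-V/def2-TZVP//B3LYP-D3(BJ)/def2-SVP in the gas phase.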